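On seeing the structures, the forecaster thought of an unassisted exchange among four atoms. A carbon-hydrogen bond of the hydrocarbon has to be laid across the bond between the carbonyl carbon and one of its nitrogens. The forecaster reasoned that such a small ring with a bridging hydrogen would be costly to reach. It reasoned that the hydrocarbon should be a very poor giver of hydrogen, since its carbon-hydrogen bond was thought to be strong, unpolarised and without acidity. The carbonyl carbon was expected to be a weakened electrophile, because two nitrogen lone pairs flank it. The departing nitrogen was expected to be a weaker base than that of a simple alkylamine, because the forecaster thought its isopropenyl group would be conjugated with it. The forecaster judged that the bonds lost and the bonds made should roughly balance in energy, so that the barrier would be governed by the ring itself and by the need to break the carbon-hydrogen bond before new bonding could pay anything back. A very high barrier above the complex was therefore expected. For the geometry, the forecaster pictured hydrogen transfer and carbon-carbon bond making running side by side. The breaking carbon-hydrogen bond should then be stretched clearly beyond its resting length, and the new carbon-carbon contact should stand at a partly made distance. With forming and breaking bonds about equally far along, the saddle point was expected to be central.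

The reaction as drawn is `[CH4:1].C=C(C)[NH:3][C:8](N)=O>>C=C(C)[NH2:3].N[C:8](=O)[CH3:1]`. In it, partner A is `[CH4:1]`, which bears C1 and H1, and partner B is `C=C(C)[NH:3][C:8](N)=O`, which bears N3 and C8. Two bonds form, C1-C8 and N3-H1. Two bonds break, C1-H1 and C8-N3. The reacting atoms C1, H1, N3 and C8 form a ring of four atoms at the transition state, and the path runs in one stage.

The geometry comes before the energy. The bond of partner A that must open begins with a C1-H1 distance of 1.10 Å at the reactant end of the path, and the optimised saddle point has a C1-H1 distance of 1.63 Å at the transition state. The forecast of 1.48 Å for C1-H1 was 0.15 Å too short, which counts as a hit. The hydrogen is meanwhile found with an N3-H1 distance of 1.14 Å, to be set beside an N3-H1 distance of 1.01 Å at the product end of the path. As for these two bonds to H1, along the path C1-H1 and N3-H1 change together. The carbon-carbon contact is the next to ask about: the computed structure shows a C1-C8 distance of 2.23 Å at the transition state, against a C1-C8 distance of 1.52 Å at the product end of the path. On this distance, the blind forecast of 2.12 Å for C1-C8 at the transition state was 0.11 Å too short, which counts as a hit. The remaining bond of the ring shows a C8-N3 distance of 1.39 Å at the reactant end of the path and a C8-N3 distance of 1.64 Å at the transition state.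

How far each bond has changed is a matter of bond orders; the bond orders are of Wiberg's kind, in the IAO basis and the charges are IAO charges, at B3LYP-D3(BJ)/def2-SVP. For the bonds to the hydrogen, C1-H1 has made 76% of its change in bond order at the transition state, and N3-H1 has made 65% of its change in bond order. For the bonds to the carbonyl carbon, C1-C8 has made 33% of its change in bond order, and C8-N3 has made 37% of its change in bond order. Hydrogen transfer thus runs ahead of carbon-carbon bond making, where the forecaster had pictured the two side by side. Over the whole ring, on average the four forming and breaking bonds stand at 53% of their change in bond order. Regarding the place of the saddle point on the path, the blind forecast that the transition state would be central holds: the transition state is central.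

The height of the saddle point remains. By way of convention, the level is M06-2X/def2-TZVP//B3LYP-D3(BJ)/def2-SVP in the gas phase and the energies are given in electronic energy, unless something else is named; a barrier is counted from the complex of the two partners. The cost of reaching the ring can be split between the partners: the 57.2 kcal/mol of electronic energy to distort partner A, the 31.2 kcal/mol of electronic energy to distort partner B and the electronic interaction energy of -4.8 kcal/mol between them add up to the barrier of 83.6 kcal/mol in electronic energy above the separated molecules at B3LYP-D3(BJ)/def2-SVP in the gas phase. Between the two shares, the electronic distortion energy of partner A at B3LYP-D3(BJ)/def2-SVP in the gas phase, 57.2 kcal/mol, is larger than that of partner B, 31.2 kcal/mol. From end to end of the path the calculation finds a reaction energy of 3.6 kcal/mol in electronic energy between the minima at the two ends of the path at M06-2X/def2-TZVP//B3LYP-D3(BJ)/def2-SVP in the gas phase. A second functional gives a barrier of 88.7 kcal/mol in electronic energy above the complex of the two partners at ωB97M-V/def2-TZVP//B3LYP-D3(BJ)/def2-SVP in the gas phase. The climb itself comes out as a barrier of 89.3 kcal/mol in electronic energy above the complex of the two partners at M06-2X/def2-TZVP//B3LYP-D3(BJ)/def2-SVP in the gas phase. The blind forecast of 70.0 kcal/mol for the barrier in electronic energy above the complex of the two partners at M06-2X/def2-TZVP//B3LYP-D3(BJ)/def2-SVP in the gas phase was 19.3 kcal/mol too low.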